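`CC(=O)OC[n:2]1[n:9][n:5][c:1](-c2ccccc2)[n:6]1`

Start with what sits on the ring. N2 carries an acetoxymethyl group through its methylene carbon, and C1 carries a phenyl group. N9, N5 and N6 carry nothing. The ring itself has five atoms, four nitrogens and one carbon.

Here is the step as drawn: `CC(=O)OC[n:2]1[n:9][n:5][c:1](-c2ccccc2)[n:6]1>>CC(=O)OC[N-:2][N+:6]#[C:1]c1ccccc1.[N:9]#[N:5]`.

As drawn, from left to right, this step is a loss of dinitrogen from a 2,5-disubstituted tetrazole to a nitrile imine.

Which bonds have to go? You can read that from the drawing: C1-N5 breaks and N2-N9 breaks. N9 and N5 leave as dinitrogen, while N2, N6 and C1 stay in one chain with both groups. On the right you see a triple bond between N9 and N5, another between C1 and N6, and a formal negative charge on N2.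

What should these groups do? From the structures one would expect the phenyl group on C1 to stabilize the nitrile imine. The forecaster reasoned that the acetoxymethyl group would offer no conjugation to the negatively charged N2, and that this would push the product up in energy. The forecaster thought the strong triple bond of dinitrogen would repay the lost ring only in part, so it expected the step to cost energy overall. The forecaster concluded that the saddle point would lie above the product, and that the phenyl group would lower it slightly.

So how high is the barrier? Barriers are counted from the reactant at its lowest located minimum; unless something else is named they are given in electronic energy, in the gas phase, at ωB97M-V/def2-TZVP//B3LYP-D3(BJ)/def2-SVP. The calculation arrives at a 46.3 kcal/mol barrier in electronic energy above the reactant at its lowest located minimum at ωB97M-V/def2-TZVP//B3LYP-D3(BJ)/def2-SVP in the gas phase. The blind forecast of 40.0 kcal/mol for the barrier in electronic energy above the reactant at its lowest located minimum at ωB97M-V/def2-TZVP//B3LYP-D3(BJ)/def2-SVP in the gas phase came out 6.3 kcal/mol too low.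

Where else can you start the count? The minimum at the reactant end of the path is a starting point of its own, and from there the computed value is a 46.3 kcal/mol barrier in electronic energy above the minimum at the reactant end of the path at ωB97M-V/def2-TZVP//B3LYP-D3(BJ)/def2-SVP in the gas phase.

Now keep the geometries and change the level. The barrier in electronic energy above the reactant at its lowest located minimum in the gas phase, always with the saddle point and the minima on both sides as optimised at B3LYP-D3(BJ)/def2-SVP, comes to 39.4 kcal/mol at B3LYP-D3(BJ)/def2-SVP, 38.7 kcal/mol at B3LYP/6-31G(d), 35.4 kcal/mol at B3LYP-D3(BJ)/def2-TZVP and 46.3 kcal/mol at ωB97M-V/def2-TZVP. Two shifts against the geometry's own level deserve your attention. First, going from B3LYP-D3(BJ)/def2-SVP to B3LYP/6-31G(d)//B3LYP-D3(BJ)/def2-SVP, in electronic energy in the gas phase, moves the barrier, counted from the reactant at its lowest located minimum, by 0.7 kcal/mol, which counts as about the same. Second, going from B3LYP-D3(BJ)/def2-SVP to B3LYP-D3(BJ)/def2-TZVP//B3LYP-D3(BJ)/def2-SVP, in electronic energy in the gas phase, lowers the barrier, counted from the reactant at its lowest located minimum, by 3.9 kcal/mol.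

And where does the step lead? The step has a 19.7 kcal/mol reaction energy in electronic energy between the minima at the two ends of the path at ωB97M-V/def2-TZVP//B3LYP-D3(BJ)/def2-SVP in the gas phase. The calculation also gives an 18.0 kcal/mol reaction energy in electronic energy between the minima at the two ends of the path at B3LYP-D3(BJ)/def2-SVP in the gas phase. The two sides come to a 21.5 kcal/mol reaction energy in electronic energy between the separate, relaxed molecules of the two sides at ωB97M-V/def2-TZVP//B3LYP-D3(BJ)/def2-SVP in the gas phase. The blind forecast of 18.0 kcal/mol for the reaction energy in electronic energy between the separate, relaxed molecules of the two sides at ωB97M-V/def2-TZVP//B3LYP-D3(BJ)/def2-SVP in the gas phase came out 3.5 kcal/mol too low.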